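`C[C:1](=[O:7])/[CH:8]=[C:5](/c1ccccc1F)[CH3:6]`

A carbonyl group at C1 and a methyl group at C5 stand at the two ends of the reacting chain: `C[C:1](=[O:7])/[CH:8]=[C:5](/c1ccccc1F)[CH3:6]>>C/[C:1]([OH:7])=[CH:8]/[C:5](c1ccccc1F)=[CH2:6]`. The step drawn here, read from left to right, is a [1,5] sigmatropic shift of hydrogen from a methyl group, cis to the carbonyl group, to the oxygen of an enone or enal, giving a dienol. The reactant `C[C:1](=[O:7])/[CH:8]=[C:5](\[CH3:6])c1ccccc1F` is an enone in which the methyl carbon C6 holds H6 and the carbonyl oxygen is O7. The alkene carbon C5 also bears an aryl ring with fluorine ortho to the ring's point of attachment, C8 bears one hydrogen, and C1 bears a second methyl group, apart from the one that holds H6. The product `[CH2:6]=[C:5](/[CH:8]=[C:1](/C)[OH:7])c1ccccc1F` is an isomer of the reactant: a dienol with a hydroxyl group on C1 and a methylene end at C6. On the product side H6-O7 is new, and H6-C6 is gone. Along the chain between these two atoms, C6-C5 rises to a double bond, C5-C8 drops to a single bond, C8-C1 rises to a double bond and C1-O7 drops to a single bond. Neither side carries a formal charge. As drawn, the new double bond C8-C1 has O7 and C5 on the same side. Throughout this class one molecule becomes another; the level is B3LYP-D3(BJ)/def2-SVP in the gas phase, for geometries and harmonic frequencies too; both reaction energies are differences between the reactant and the product, each at its lowest located minimum, product side less reactant side. This step has an electronic reaction energy of 10.3 kcal/mol; with zero-point energy it stands at 10.9 kcal/mol: a correction of +0.6 kcal/mol. Zero-point energy is what vibrations hold even at absolute zero; the number of molecules stays the same, so no free motion is traded for vibration: the correction comes from vibrations that have grown stiffer or softer. Over all 14,077 computed steps in which one molecule becomes another, whatever their class, none larger than 26 non-hydrogen atoms, the corrections centre on a median of 0.0 kcal/mol, with four in five between -0.9 kcal/mol and +1.8 kcal/mol; for a step whose class is not counted, that gives: the electronic reaction energy as it stands, margin 1.8 kcal/mol. Within the class, over 153 counted steps, the correction has its median at +0.8 kcal/mol; +0.5 kcal/mol to +1.0 kcal/mol holds four of five; this step lies inside that range. The class's rule gives a further step's reaction energy with zero-point energy as its electronic reaction energy plus 0.8 kcal/mol, give or take 0.3 kcal/mol, as far as that range reaches from the median; neither margin says how accurate a reaction energy is at this level: each measures the spread of the correction. On this step the coarser rule adds nothing: 10.3 kcal/mol against 10.9 kcal/mol computed, 0.6 kcal/mol apart, inside the coarser rule's margin of 1.8 kcal/mol. With the class known, 10.3 kcal/mol plus 0.8 kcal/mol comes to 11.1 kcal/mol, which leaves 0.2 kcal/mol to the computed 10.9 kcal/mol, inside the class's margin of 0.3 kcal/mol; the nearer estimate is the class's.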